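`CC(C)/[CH:2]=[S+:9]/[O-:5].c1cncc(C[C:7]#[CH:1])c1`

The bonds change in a ring of five reacting atoms, C2, S9, O5, C7 and C1, in the reaction `CC(C)/[CH:2]=[S+:9]/[O-:5].c1cncc(C[C:7]#[CH:1])c1>>CC(C)[C@@H:2]1[S:9][O:5][C:7](Cc2cccnc2)=[CH:1]1`. One partner is the oxide of a thioaldehyde. Its C2 carries a hydrogen and an isopropyl group and is double-bonded to S9, which is drawn with a positive charge; S9 carries O5, which is drawn with a negative charge. C2 and O5 are the two ends of this three-atom unit, with S9 in the middle. The other partner is an alkyne. Its end carbon C1 carries a hydrogen, and the triple bond runs from C1 to C7. C7 carries a methylene group, which links the alkyne to a pyridine ring at a ring carbon two bonds from the nitrogen. Two bonds form as the partners meet: C2-C1 forms between the carbon end of the unit and the hydrogen-bearing alkyne carbon, and O5-C7 forms between its oxygen end and the alkyne carbon that carries the methylene group. C2-S9 drops to a single bond, and the triple bond C1-C7 drops to a double bond. New in the product is an uncharged ring of five atoms, in which C2 now bears four single bonds and is a stereocentre.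

We have computed 35 reactions of this reaction's class ourselves and counted them into a card (a summary in numbers, counted over reactions of one class); as drawn, each of them is a 1,3-dipolar cycloaddition of a sulfine (a thiocarbonyl oxide) to an alkyne; all of them pair a thiocarbonyl S-oxide with a terminal alkyne; for each the path counted is the one that bonds the substituted carbon of the alkyne to the oxygen end of the dipole. The level is ωB97M-V/def2-TZVP//B3LYP-D3(BJ)/def2-SVP in the gas phase, the energies are electronic, and a barrier counts from the separated molecules. Half of the card's barriers lie under 20.0 kcal/mol, half over it; the middle eight tenths reach from 18.5 kcal/mol to 23.1 kcal/mol. The card's test on itself: each member is left out in turn and given the median of the others; the mean absolute error is 1.4 kcal/mol, and 66% of the estimates lie within two kcal/mol. For this reaction the estimate, the median of the other members, is 19.9 kcal/mol. The barrier that the calculation finds for this reaction is 20.1 kcal/mol. Of the card's barriers eight in ten fill a range, and this one lies inside it. By 0.2 kcal/mol the estimate is too low: a miss smaller than the card's mean error, 1.4 kcal/mol. At the saddle point, C2-C1: between 2.11 Å and 2.25 Å in eight of ten of the card's reactions, 2.15 Å by the card's estimate, 2.15 Å in the calculation; O5-C7: between 2.08 Å and 2.35 Å in eight of ten of the card's reactions, 2.25 Å by the card's estimate, 2.28 Å in the calculation.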